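Which bonds have to be broken and made in `O=[C:9]1[CH2:5][CH2:1][C@H:2]1F>>O=[C:9]=[CH:2]F.[CH2:5]=[CH2:1]`, and what barrier does the step carry?

As drawn, from left to right, this step is a [2+2] cycloreversion of a cyclobutanone to a ketene and an alkene.

C2-C1 and C5-C9 are the two bonds that break, and no bond forms between atoms that were apart. C2-C9 rises to a double bond. C1-C5 rises to a double bond. The reactant is a four-membered ring of C9, C5, C1 and C2, with a carbon-oxygen double bond at C9. C5 and C1 are methylene carbons, C5 joined to C9 and C1 joined to C2. C2 bears one hydrogen and one fluorine and is drawn as a stereocentre. Of the products, the ketene is the chain of oxygen, C9 and C2. The alkene is ethene, and its carbons are C1 and C5.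

Barriers are told in electronic energy, at B3LYP-D3(BJ)/def2-SVP; as its zero a barrier has the reactant at its lowest located minimum; the structures are the gas-phase ones throughout, and a solvent model is laid on them in single-point calculations. The barrier of this step is 52.4 kcal/mol in a conductor-like polarizable continuum model of acetonitrile, 54.2 kcal/mol in the SMD (solvation model based on density) continuum model of acetonitrile: a change of +1.8 kcal/mol. Looking at all 53 counted steps of this class, the shifts centre on a median of +1.1 kcal/mol, with eight of ten inside +0.8 kcal/mol to +1.4 kcal/mol; this step is one of the counted; it lies above that span. As for a further step of this class, add 1.1 kcal/mol to its barrier in the conductor-like model of acetonitrile to estimate the one in the SMD model of acetonitrile, in most cases within 0.3 kcal/mol (so far does the span reach from its median); what the margin covers is the shift's spread among the counted steps, not a model's error. Taking this step as the case, 52.4 kcal/mol plus 1.1 kcal/mol is 53.5 kcal/mol; the barrier computed in the SMD model of acetonitrile is 54.2 kcal/mol, a distance of 0.7 kcal/mol, outside the margin; the barrier in the conductor-like model of acetonitrile, left as it is, lies 1.8 kcal/mol from the value computed in the SMD model of acetonitrile.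

How often such an estimate holds was counted on some computed cases of the class; for further cases it may hold less often.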